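I start from the drawings: `[H]/N=C(/C)[C:8]([OH:5])([CH:6]=[O:4])[CH3:1]>>[H]/N=C(/C)[C:8](=[O:5])[CH:6]([OH:4])[CH3:1]` is the first reaction, and `C/[C:2](N)=[C:12](/O)[C:9](N)=[O:13]>>C[C:2]1(N)[O:13][C:9](N)=[C:12]1O` is the second. Do the methyl shift in the hydroxy aldehyde and the closure of the unsaturated amide to a four-membered ring start out close together in electronic energy, and which of the two stands higher in free energy?

I take the hydroxy aldehyde. Everything turns around C8. C8 carries four groups. One is a methyl group, C1. One is a hydroxyl group, O5 with H5 on it. One is the aldehyde group, C6 doubly bonded to O4. The fourth is an imine carbon, which bears its own methyl group and a nitrogen with a hydrogen on it. The hydrogens of this reactant sit on the two methyl groups, on the imine nitrogen, on the aldehyde carbon and on the hydroxyl group.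

Now its product. C8 is a ketone carbon, with O5 doubly bonded to it. C6 carries C1, O4 with the former H5 on it, and the hydrogen it had from the start. I list the changes. C1-C8 breaks. C6-C1 forms. The methyl group has moved to the neighbouring carbon. O5-H5 breaks. O4-H5 forms. I follow H5 from one oxygen to the other. C8-O5 rises to a double bond. C6-O4 drops to a single bond. The carbonyl group has changed place, from the end of the chain to the carbon beside the imine. The reacting atoms C1, C6, O4, H5, O5 and C8 form a ring of six atoms at the transition state. The imine end stays as drawn: its carbon, its nitrogen and its methyl group keep their bonds. What stands at the end that was absent at the start is a ketone beside the imine and a secondary alcohol carrying the moved methyl group.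

Next, the unsaturated amide. C9 is the amide carbon: it carries an amino group and O13, doubly bonded. C12 stands next to it and bears a hydroxyl group. C2 is joined to C12 by a double bond, and it bears a methyl group and another amino group. The hydrogens of this reactant sit on the methyl group, on the two amino groups and on the hydroxyl group, and they all stay there.

In its product O13 is bonded to both C2 and C9. C2-O13 forms. C12-C2 drops to a single bond. C12-C9 rises to a double bond. C9-O13 drops to a single bond. So the list holds one new bond and three changes of bond order, with nothing broken. The atoms C2, O13, C9 and C12 close a ring of four atoms: one oxygen and three carbons. C2 is now a ring carbon with its methyl and amino groups still on it. The double bond of the ring lies between C9 and C12, with the amino group on C9 and the hydroxyl group on C12. The product has a ring oxygen where the amide carbonyl stood.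

I compare the two drawings. Each starts as an open chain. Each holds two oxygens, and each starts with a carbon-oxygen double bond. Each product holds exactly the atoms of its reactant. The first reaction ends as an open chain, the second as a ring. The first reaction moves a methyl group and a hydrogen. The second reaction shifts its double bonds and adds one ring bond. The first reaction's chain holds one nitrogen, the second's holds two.

Setting the two side by side, I note that one or more of the bonds that form or break in the first reaction end at a hydrogen atom, in the second reaction none does; both start from one molecule and end as one; the two are paired because their electronic barriers lie within 5.0 kcal/mol, their heavy atoms within three, they share no molecule and are not of one class.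

All barriers here stand at ωB97M-V/def2-TZVP on geometries from B3LYP-D3(BJ)/def2-SVP in the gas phase; each barrier is counted from the minimum at the reactant end of the path. A frequency calculation at B3LYP-D3(BJ)/def2-SVP gives the zero-point and thermal terms; the temperature is 298.15 K.

The first reaction's barrier in kcal/mol: electronic energy 48.3; with zero-point energy 46.0; enthalpy 45.8; free energy (harmonic, 1 atm) 46.0; free energy (low modes after Grimme, 1 M) 46.0.

From electronic energy to free energy, the second reaction's barrier in kcal/mol reads 47.8 (electronic energy), 46.8 (zero-point energy added), 46.5 (enthalpy), 47.3 (free energy, harmonic, 1 atm), 47.2 (free energy, low modes after Grimme, 1 M).

A move of the standard state from 1 atm to 1 M changes neither free-energy barrier: one species goes in and one saddle point comes out in each reaction. The low modes' treatment after Grimme moves the first reaction's barrier by 0.0 and the second's by -0.1 kcal/mol in the last step, apart from the standard state.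

In electronic energy the two barriers lie within 1.0 kcal/mol of each other; in free energy (low modes after Grimme, 1 M) the second reaction's is the higher by 1.2 kcal/mol. Zero-point energy changes the first reaction's barrier less the second's by -1.3, the step to enthalpy by +0.1, the step to free energy by -0.6 and the last step by +0.1 kcal/mol: -1.7 kcal/mol in all, from +0.5 kcal/mol in electronic energy to -1.2 kcal/mol in free energy (low modes after Grimme, 1 M); a plus raises the first reaction's barrier against the second's. Of the four steps zero-point energy moves the gap most; that step leads in 74 of every 100 pairs of this kind (a hydrogen at the changing bonds in one reaction alone; both from one molecule to one) chosen as this one is, computed alike, in which one step leads at all. With zero-point energy the first reaction's barrier changes by -2.3 and the second reaction's by -1.0 kcal/mol: the lower step is the first reaction's.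

O5-H5 breaks in the hydroxyl group on C8 of the hydroxy aldehyde, the carbon that ends up as the ketone carbon. The drawings show nine bonds to hydrogen at the start of the first reaction and eight at the start of the second. The first reaction has nine modes above 2,500 cm-1 in the reactant and eight at the saddle point; the second has eight and eight; in both the first count equals the number of bonds to hydrogen atoms; in the first reaction one bond to hydrogen breaks, O5-H5, and one such mode is missing at the saddle point; in the second reaction none breaks and none is missing. The modes above 2,500 cm-1 move the first reaction's barrier by -5.0 and the second's by -0.1 kcal/mol: the first reaction's part is the lower; all other modes together move the first's by +2.7 and the second's by -0.9 kcal/mol.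

In this pair, as in 79 of 100 of its kind, the lower zero-point step is that of the reaction with a hydrogen among the atoms whose bonds form or break; here every pair of the kind is counted, whichever step leads, and only the two zero-point steps are compared. Stretches of bonds to hydrogen make up the modes above 2,500 cm-1; the first reaction's saddle point has one such stretch fewer than the reactant, that of the bond to hydrogen that breaks, and that stretch's zero-point energy comes off the barrier; the modes above 2,500 cm-1 put 4.9 kcal/mol between the two zero-point steps, and all other modes together close 3.6 kcal/mol of that gap again.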